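`COC(=O)[N:3]=[N+:6]=[N-:8].FC(F)(F)C[C:4]#[CH:9]>>COC(=O)[n:3]1[n:6][n:8][cH:9][c:4]1CC(F)(F)F`

`COC(=O)[N:3]=[N+:6]=[N-:8].FC[C:4]#[CH:9]>>COC(=O)[n:3]1[n:6][n:8][cH:9][c:4]1CF`

Read from left to right, both reactions drawn here are of one class: each is a 1,3-dipolar cycloaddition of an azide to an alkyne.

The trifluoromethyl member and the fluoro member start from the same azide: a chain of three nitrogens, N3, N6 and N8, with a methyl ester on N3. The carbonyl carbon of the ester is bonded straight to N3, and N8 is the open end of the chain. Each member also has a terminal alkyne, with the triple bond C4-C9: C9 carries a hydrogen and C4 carries a methylene carbon. In both members two bonds form, N3-C4 and N8-C9, and no bond breaks. C4-C9 stays in place as a ring bond, and so does N6-N8. The one change lies on that methylene carbon. In the trifluoromethyl member it bears a trifluoromethyl group; in the fluoro member it bears a single fluorine atom. Neither group sits on a reacting atom: the methylene carbon is next to C4, which gains a bond, and the changed group is two bonds from C4. Each product is a five-membered ring of three nitrogens and two carbons, with the methyl ester on one ring nitrogen. The ring carbon beside that nitrogen holds the side chain, the methylene carbon with its group.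

One set of geometries, from B3LYP-D3(BJ)/def2-SVP, serves both levels; every barrier below is an electronic energy in the gas phase; gaps of 1.0 kcal/mol or less are left uncalled; a barrier means, for both members, the height above the separated molecules. At B3LYP-D3(BJ)/def2-SVP the barrier is 12.7 kcal/mol for the trifluoromethyl member and 11.8 kcal/mol for the fluoro member: the two lie 0.9 kcal/mol apart, too close to call. The trifluoromethyl member's barrier stands at 17.8 kcal/mol and the fluoro member's at 16.0 kcal/mol at B3LYP-D3(BJ)/def2-TZVP, a gap of 1.8 kcal/mol with the fluoro member as the lower. The trifluoromethyl member's barrier moves by +5.1 kcal/mol from B3LYP-D3(BJ)/def2-SVP to B3LYP-D3(BJ)/def2-TZVP, the fluoro member's by +4.2 kcal/mol; the gap, the fluoro member's barrier less the trifluoromethyl member's, goes from -0.9 kcal/mol to -1.8 kcal/mol: a move of 0.9 kcal/mol. Among 697 counted pairs that 504 reactions of the class form, a gap moves by 0.3 kcal/mol in the median where a barrier moves by 3.9 kcal/mol (sizes alone), and by 0.7 kcal/mol or less in eight pairs of ten; the order that is called at B3LYP-D3(BJ)/def2-SVP, in 370 pairs, stands at B3LYP-D3(BJ)/def2-TZVP in 296, is turned round in 1 and is too close to call in 73; this pair is one of those counted. Turning to a further pair of the class, take the gap at B3LYP-D3(BJ)/def2-SVP as the estimate of the gap at B3LYP-D3(BJ)/def2-TZVP, usually to within 0.7 kcal/mol; a single barrier is another matter: its median move, 3.9 kcal/mol, is at least twice the gap's, 0.3 kcal/mol; how true either level is lies outside these numbers. This pair's gap moves by 0.9 kcal/mol, beyond the allowance of 0.7 kcal/mol; and an order that cannot be called at B3LYP-D3(BJ)/def2-SVP is called at B3LYP-D3(BJ)/def2-TZVP: the lower barrier is the fluoro member's.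

How often such an estimate holds was counted on some computed cases of the class; for further cases it may hold less often.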